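Start with what is drawn. The reactant `[H]/N=[CH:9]\[O:4]O[C:6](C)=[O:1]` is an open chain. C9 carries one hydrogen, a double bond to an imine nitrogen and a single bond to O4. O4 is one end of a peroxide link. The other peroxide oxygen sits on C6, which also bears a methyl group and the carbonyl oxygen O1. The product `[H]/N=[CH:9]\[O:1][C:6]1(C)O[O:4]1` keeps the peroxide link, now inside a three-membered ring made of C6 and the two peroxide oxygens. O1 has become the bridge between C6 and C9.

Reading the two drawings against each other gives the bond list. C6-O4 forms and C9-O1 forms. C9-O4 breaks. C6-O1 drops to a single bond. The four atoms C6, O4, C9 and O1 make up the ring of reacting atoms at the transition state.

What would one expect from this alone? The forecaster reasoned that giving up a carbonyl group to build a small ring containing a peroxide link should leave the product above the reactant in energy. From that it reasoned that the transition state should look like the product and so be late. The forecaster thought the four-centre arrangement a poor one for swapping bonds, so the barrier should be large. For the sequence, the forecaster pictured O4 reaching for the carbonyl carbon C6 at the outset, which would push electron density onto O1. Only then would O1 attack C9, with C9-O4 expected to give way as C9-O1 grew. The forecaster concluded that C6-O4 would change before C9-O4, and that the path would run in two stages, ring closure at C6 and then the hand-over of C9.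

Now the path itself, from the reactant end. Two conventions come in here: what follows is electronic energy at B3LYP-D3(BJ)/def2-SVP in the gas phase wherever nothing else is named, with each barrier counted from the minimum at the reactant end of the path, and by bond order is meant the Wiberg bond order in the IAO basis.

The thing to look at on the way up is how the old bond at C9 stands beside the two new contacts. In the calculation, 25% into the stretch of the path in which the bonds change, the electronic energy at B3LYP-D3(BJ)/def2-SVP in the gas phase stands at 50.3 kcal/mol above the minimum at the reactant end of the path; C6-O4 is 1.85 Å long (bond order 0.19), C9-O1 is 2.20 Å long (0.08), C9-O4 is 1.66 Å long (0.71).

Next, look at the same three bonds at the top of the profile. There, 52% into that stretch the energy stands at 67.5 kcal/mol; C6-O4 is 1.61 Å long (bond order 0.54), C9-O1 is 1.99 Å long (0.30), C9-O4 is 1.92 Å long (0.37). This point is the saddle point of the step, and the computed path shows a barrier of 67.5 kcal/mol in electronic energy above the minimum at the reactant end of the path at B3LYP-D3(BJ)/def2-SVP in the gas phase. A single-point energy on the same geometry yields a barrier of 66.6 kcal/mol in electronic energy above the minimum at the reactant end of the path at ωB97M-V/def2-TZVP//B3LYP-D3(BJ)/def2-SVP in the gas phase. On the height of the climb, the blind forecast of 40.0 kcal/mol for the barrier in electronic energy above the minimum at the reactant end of the path at B3LYP-D3(BJ)/def2-SVP in the gas phase lies 27.5 kcal/mol under the calculated value.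

Where does the top lie relative to the bond changes? The blind forecast that the transition state would be late does not hold: judged by how far the bond changes have come, the transition state is central.

Do the bonds at C9 change one after the other? For the two bonds that C9 trades, along the path C9-O4 changes before C9-O1. As for the pair at O4, the blind forecast that C6-O4 would change before C9-O4 along the path has the printed bond orders leaning against it: they put C9-O4 ahead, though the lead is not large enough on every measure for a firm call. Regarding the overall shape of the path, the forecast that the path would run in two stages does not hold: along the path the bonds change in one stage.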